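The starting molecule `C[CH2:1][CH2:2][O:4]C=O` is a propyl chain joined through O4 to a formyl group. C2 is the chain carbon bonded to O4, and it carries H2. Its neighbour C1 is a methylene group with a methyl group on its other side. On the product side stand `O=C[O+:4]=[CH-:2]` and `C[CH3:1]`: ethane, and a fragment in which C2 keeps one hydrogen, bears a formal negative charge and is drawn with a double bond to a positively charged O4.

Comparing the two sides gives the bonds that change. C1-C2 breaks, which frees the two-carbon piece of the chain. C2-H2 breaks as well, and C1-H2 forms, so the hydrogen passes from C2 to the carbon that is leaving it. C2-O4 rises to a double bond. The three atoms C1, C2 and H2 make up a ring of three atoms at the transition state.

Several things are open. How high does the energy go when a carbon-carbon bond and a carbon-hydrogen bond of the same atom are given up in the same step? Where on the path does the transition state lie? Does the path pass through one stage or through several? And where do the three atoms stand once ethane has been released?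

Two conventions are needed for what comes next. For the energies, energies are given in electronic energy at B3LYP-D3(BJ)/def2-SVP in the gas phase, unless something else is named, and a barrier is counted from the minimum at the reactant end of the path. For the bonds, the bond orders are of Wiberg's kind, in the IAO basis and the charges are IAO charges.

The number of stages is settled at once: the path has a single stage.

On the reactant side of the path, the thing to look at is where H2 stands between its two carbons, and how wide the gap between C1 and C2 has become. The calculation gives this answer: 27% into the stretch of the path in which the bonds change, the electronic energy at B3LYP-D3(BJ)/def2-SVP in the gas phase stands at 90.6 kcal/mol above the minimum at the reactant end of the path; C1-H2 is 1.45 Å long (bond order 0.26), C2-H2 is 1.18 Å long (0.69), C1-C2 is 2.26 Å long (0.64).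

Next comes the position of the top. According to the calculation, the transition state lies at 35% of the stretch of the path in which the bonds change. As for its character, judged by how far the bond changes have come, the transition state is central.

How high is that top? The calculation gives a 92.2 kcal/mol barrier in electronic energy above the minimum at the reactant end of the path at B3LYP-D3(BJ)/def2-SVP in the gas phase. With the second method on the same geometry it gives a 94.8 kcal/mol barrier in electronic energy above the minimum at the reactant end of the path at ωB97M-V/def2-TZVP//B3LYP-D3(BJ)/def2-SVP in the gas phase.

What remains is the product end. There the eye goes to the new bond of ethane, to what is left between H2 and C2, and to the separation of the two fragments along the old chain bond. There is also the question of what the energy is at that place. In the calculation, 98% into the stretch of the path in which the bonds change, the electronic energy at B3LYP-D3(BJ)/def2-SVP in the gas phase stands at 88.4 kcal/mol above the minimum at the reactant end of the path; C1-H2 is 1.11 Å long (bond order 0.88), C2-H2 is 1.95 Å long (0.08), C1-C2 is 2.85 Å long (0.08).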